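Bonds to make and break, read off `[H]/N=[CH:4]\[CH2:8][C:3](O)=[C:2](C)C>>[H]/N=[CH:4]\[C:2](C)(C)[C:3](O)=[CH2:8]`: C2-C4 is the new bond, and C8-C4 is lost. The steps of its class are taken from two public data sets and computed anew: those in which the same pattern of bonds between the same elements forms, breaks and changes in order.

Notes on the reactant, walking along it from the nitrogen. It is an open chain, with no ring and no formal charge anywhere. The nitrogen carries one hydrogen and a double bond to C4, which makes this end an imine. C4 carries one hydrogen and a single bond to C8. C8 is a methylene with two hydrogens, linking C4 to C3. C3 carries the hydroxyl group and a double bond to C2, so this part is an enol. C2 carries two methyl groups and no hydrogen. The imine and the enol are therefore separated by the single atom C8.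

Now the changes, all of them among four carbons: C4, C8, C3 and C2. C4 gives up C8 and takes C2 as its partner, so the whole imine unit passes from one end of the enol to the other. C8-C3 rises to a double bond. C3-C2 drops to a single bond. At the saddle point the reacting atoms form a ring of four atoms. Untouched in this step: the double bond between the nitrogen and C4, the hydroxyl group on C3, and every hydrogen, each of which stays on its atom.

New in the product: C2 bears four carbons, namely its two methyl groups, C3 and C4, and C8 is a terminal methylene on the hydroxyl-bearing C3.

Gas phase, electronic energies, barriers from the minimum at the reactant end of the path; the geometries come from B3LYP-D3(BJ)/def2-SVP. At B3LYP/def2-SVP this step's barrier is 70.5 kcal/mol, at B3LYP-D3(BJ)/def2-SVP 68.2 kcal/mol: a move by -2.3 kcal/mol. That move has a median of -0.4 kcal/mol in its class (808 steps computed alike) and runs from -1.4 kcal/mol to +0.4 kcal/mol in eight of ten: this step lies under the lower end of that span. Between B3LYP/def2-SVP and B3LYP-D3(BJ)/def2-SVP the class's median move is small, -0.4 kcal/mol: on a next step of this class computed alike it is the allowance that counts: 1.0 kcal/mol around the barrier at B3LYP/def2-SVP with the median added, as in eight of ten or more of these steps. On this step itself 70.5 kcal/mol with the median added gives 70.1 kcal/mol, 1.9 kcal/mol from the 68.2 kcal/mol at B3LYP-D3(BJ)/def2-SVP: outside that allowance; taken as it is, the barrier at B3LYP/def2-SVP misses that at B3LYP-D3(BJ)/def2-SVP by 2.3 kcal/mol; this step is itself among the 808 steps counted.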